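Start with the drawing. The sulfine `CC(C)/[CH:2]=[S+:4]/[O-:1]` carries an isopropyl group on C2, and O1 stands at the other end of the chain C2, S4, O1. The alkyne `CC(C)[C:3]#[CH:6]` carries its isopropyl group on C3, while C6 at the tip holds only a hydrogen. Each end of the chain must bond to one alkyne carbon. The alkyne has two different ends, so two rings of five atoms can be drawn.

One way, named substituted carbon at carbon, is `CC(C)/[CH:2]=[S+:4]/[O-:1].CC(C)[C:3]#[CH:6]>>CC(C)[C@@H:2]1[S:4][O:1][CH:6]=[C:3]1C(C)C`: C2-C3 forms and O1-C6 forms, giving `CC(C)C1=COS[C@H]1C(C)C`. The other way, named substituted carbon at oxygen, is `CC(C)/[CH:2]=[S+:4]/[O-:1].CC(C)[C:3]#[CH:6]>>CC(C)[C@@H:2]1[S:4][O:1][C:3](C(C)C)=[CH:6]1`: C2-C6 forms and O1-C3 forms, giving `CC(C)[C:3]1=[CH:6][C@H:2](C(C)C)[S:4][O:1]1`. In both rings C3 and C6 stay joined, now by a double bond, and S4 keeps its bonds to C2 and O1, with C2-S4 dropping from double to single. The isopropyl group of C3 ends up on the ring carbon next to C2 in one product and next to O1 in the other.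

From these structures the forecaster reasoned, probably mistakenly, that C2 would be the nucleophilic end of the dipole, which in a sulfine is more likely the oxygen. It reasoned that O1 would more willingly take a partner whose electrons were being pushed away. The forecaster argued that the isopropyl group would release electron density into the triple bond and leave C6 the poorer carbon, a ranking that is probably backwards, as an alkyl group tends to make the far carbon the richer one. The forecaster's premises would pair C2 with C6 and O1 with C3. It thought that the two branched groups would be pushed toward one another if C2 met C3, and that C2 bonding to the bare C6 would leave the alkyne's isopropyl group room beside the small oxygen. The forecaster expected that the path with the substituted carbon at oxygen would have the lower barrier, and it guessed a figure for the gap.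

For the energies, barriers are counted from the separated molecules; unless something else is named they are given in electronic energy, in the gas phase, at ωB97M-V/def2-TZVP//B3LYP-D3(BJ)/def2-SVP. On the two barriers side by side, the blind forecast that the substituted carbon at oxygen path would have the lower barrier holds: the barrier in electronic energy above the separated molecules at ωB97M-V/def2-TZVP//B3LYP-D3(BJ)/def2-SVP in the gas phase on the substituted carbon at carbon path, 23.3 kcal/mol, is higher than that on the substituted carbon at oxygen path, 19.9 kcal/mol. The blind forecast of 2.5 kcal/mol for the gap by which the substituted carbon at oxygen path would lie below the other, both barriers taken in electronic energy above the separated molecules at ωB97M-V/def2-TZVP//B3LYP-D3(BJ)/def2-SVP in the gas phase, came out 0.9 kcal/mol too small, which counts as a hit.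

In the calculation the barrier in electronic energy above the separated molecules at ωB97M-V/def2-TZVP//B3LYP-D3(BJ)/def2-SVP in the gas phase of the substituted carbon at carbon path lies 3.4 kcal/mol above that of the substituted carbon at oxygen path, and the substituted carbon at oxygen path is favoured over the substituted carbon at carbon path, of the paths computed. The geometry step brings its own pair of barriers: the barrier in electronic energy above the separated molecules at B3LYP-D3(BJ)/def2-SVP in the gas phase on the substituted carbon at carbon path, 12.6 kcal/mol, is higher than that on the substituted carbon at oxygen path, 8.9 kcal/mol. The product side has its numbers too: the reaction energy in electronic energy between the separate, relaxed molecules of the two sides at ωB97M-V/def2-TZVP//B3LYP-D3(BJ)/def2-SVP in the gas phase on the substituted carbon at oxygen path, -55.0 kcal/mol, is lower than that on the substituted carbon at carbon path, -51.6 kcal/mol.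

Now to the two transition states. Charges are IAO charges and bond orders are Wiberg bond orders in the IAO basis, at B3LYP-D3(BJ)/def2-SVP. In each one the reacting atoms form a ring of five atoms, and the transition state is early in both paths. On the path named substituted carbon at carbon, C2-C3 stands at 33% of its change in bond order at the transition state of the substituted carbon at carbon path, and O1-C6 stands at 28% of its change in bond order. Put side by side within that path, C2-C3 and O1-C6 are about equally far along at the transition state of the substituted carbon at carbon path. On the path named substituted carbon at oxygen, C2-C6 stands at 37% of its change in bond order at the transition state of the substituted carbon at oxygen path, and O1-C3 stands at 22% of its change in bond order.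

Charges come next, beginning with the carbon that carries the isopropyl group in the sulfine: the charge on C2 at the transition state of the substituted carbon at oxygen path, -0.26 e, and that at the transition state of the substituted carbon at carbon path, -0.28 e, are about the same. The two alkyne carbons carry -0.09 e on C3 at the transition state of the substituted carbon at carbon path and -0.14 e on C6. At the other saddle point they carry 0.06 e on C3 at the transition state of the substituted carbon at oxygen path and -0.26 e on C6. The oxygen end of the chain comes last: the charge on O1 at the transition state of the substituted carbon at oxygen path, -0.75 e, is more negative than that at the transition state of the substituted carbon at carbon path, -0.70 e. Does the charge on O1 go along with the barrier here?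

In this pair the lower barrier in electronic energy above the separated molecules at ωB97M-V/def2-TZVP//B3LYP-D3(BJ)/def2-SVP in the gas phase goes with the more negative charge on O1 at the transition state.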